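`o1[cH:8][cH:9][cH:3][cH:6]1.COC(=O)[CH:2]=[CH2:1]`

Both alkenes carry a carbonyl group on C2 and only hydrogen on C1: the methoxycarbonyl member is `C=CC(=O)OC` and the trifluoroacetyl member is `C=CC(=O)C(F)(F)F`. Each meets furan, `[cH:3]1[cH:9][cH:8]o[cH:6]1`, in which C8 and C6 stand on either side of the ring oxygen and C9 and C3 complete the ring. The methoxycarbonyl reaction as drawn is `o1[cH:8][cH:9][cH:3][cH:6]1.COC(=O)[CH:2]=[CH2:1]>>COC(=O)[C@H:2]1[C@@H:6]2O[C@@H:8]([CH:9]=[CH:3]2)[CH2:1]1`, and the trifluoroacetyl reaction is `o1[cH:8][cH:9][cH:3][cH:6]1.O=C(C(F)(F)F)[CH:2]=[CH2:1]>>O=C(C(F)(F)F)[C@@H:2]1[C@H:6]2O[C@H:8]([CH:9]=[CH:3]2)[CH2:1]1`. Two bonds form, C8-C1 and C6-C2, and close a six-membered ring of carbon atoms that the ring oxygen bridges between C8 and C6. C9-C3 rises to a double bond, while C8-C9, C3-C6 and C1-C2 each drop to a single bond. The varied group stands on C2, itself a reacting atom. Its carbonyl carbon is common to both members, and the difference begins one bond further off: a methoxy group in one member, a trifluoromethyl group in the other.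

The forecaster reasoned that furan would be a poor diene and that the barrier should depend on how strongly the alkene draws electron density out of it. It reasoned that the methoxy oxygen would donate lone-pair density into the carbonyl and blunt its pull. The trifluoromethyl group should instead draw density away by induction and pass that deficiency through the carbonyl into C1 and C2. The forecaster concluded that the trifluoroacetyl member would have the lower barrier and would sit below the other by a stated gap.

The setting, unless another is named: electronic energy, ωB97M-V/def2-TZVP//B3LYP-D3(BJ)/def2-SVP, the gas phase, with a barrier measured from the separated molecules. The blind forecast that the trifluoroacetyl member would have the lower barrier holds: the barrier in electronic energy above the separated molecules at ωB97M-V/def2-TZVP//B3LYP-D3(BJ)/def2-SVP in the gas phase for the trifluoroacetyl member, 12.6 kcal/mol, is lower than that for the methoxycarbonyl member, 17.8 kcal/mol. On the size of the gap, the blind forecast of 4.0 kcal/mol for the gap by which the trifluoroacetyl member would lie below the other, both barriers taken in electronic energy above the separated molecules at ωB97M-V/def2-TZVP//B3LYP-D3(BJ)/def2-SVP in the gas phase, came out 1.2 kcal/mol too small, which counts as a hit. In the calculation, the barrier in electronic energy above the separated molecules at ωB97M-V/def2-TZVP//B3LYP-D3(BJ)/def2-SVP in the gas phase of the trifluoroacetyl member lies 5.2 kcal/mol below that of the methoxycarbonyl member.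

The group that was changed stands on C2. The bond to ask about next is C6-C2. C6-C2 at the transition state of the methoxycarbonyl member, 2.34 Å, is shorter than that bond at the transition state of the trifluoroacetyl member, 2.76 Å. The other new bond joins C1 to C8. C8-C1 at the transition state of the trifluoroacetyl member, 1.85 Å, is shorter than that bond at the transition state of the methoxycarbonyl member, 1.93 Å. How far has each bond come within its own member? By bond order is meant the Wiberg bond order in the IAO basis, at B3LYP-D3(BJ)/def2-SVP. At the transition state of the methoxycarbonyl member, C6-C2 is less advanced than C8-C1, and at the transition state of the trifluoroacetyl member, C8-C1 is further along than C6-C2. Taking the two bonds as a pair, the mean share of their change in bond order that the two forming bonds have made at the transition state of the trifluoroacetyl member, 38%, is smaller than that at the transition state of the methoxycarbonyl member, 45%. How evenly do they change? The synchronicity at the transition state of the trifluoroacetyl member, 0.41, is smaller than that at the transition state of the methoxycarbonyl member, 0.74. Each saddle point also has its place on the path: the transition state of the methoxycarbonyl member is central, and the transition state of the trifluoroacetyl member is early.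

The step ends in the bridged products `COC(=O)[C@@H:2]1[CH2:1][C@@H:8]2[CH:9]=[CH:3][C@H:6]1O2` and `O=C([C@H:2]1[CH2:1][C@H:8]2[CH:9]=[CH:3][C@@H:6]1O2)C(F)(F)F`. The reaction energy in electronic energy between the separate, relaxed molecules of the two sides at ωB97M-V/def2-TZVP//B3LYP-D3(BJ)/def2-SVP in the gas phase for the methoxycarbonyl member, -14.0 kcal/mol, and that for the trifluoroacetyl member, -14.1 kcal/mol, are about the same. The barrier in electronic energy above the separated molecules at B3LYP-D3(BJ)/def2-SVP in the gas phase for the trifluoroacetyl member, 6.9 kcal/mol, is lower than that for the methoxycarbonyl member, 14.1 kcal/mol. Does the C6-C2 distance at the transition state go along with the barrier here? In this pair the lower barrier in electronic energy above the separated molecules at ωB97M-V/def2-TZVP//B3LYP-D3(BJ)/def2-SVP in the gas phase goes with the longer C6-C2 distance at the transition state.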